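Note to self on this ketene pair. Drawn: `ClC=[C:8]=[O:4].O=[C:9]=[CH:3]Br>>O=[C:9]1[O:4]/[C:8](=C/Cl)[C@@H:3]1Br`. C8 is the cumulene carbon of the chloroketene, double-bonded to O4, and the carbon next to it carries the chlorine. C3 carries the bromine and one hydrogen and is double-bonded to C9, the carbonyl carbon of the bromoketene. The product is drawn with a four-membered ring, a bromine on one ring carbon and an exocyclic double bond to the carbon that bears the chlorine. Reading the drawing, C3-C8 and C9-O4 form, while C3-C9 and C8-O4 each drop to a single bond.

As drawn, from left to right, this step is a [2+2] cycloaddition of two ketenes to a 4-alkylidene beta-lactone (the diketene type).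

The forecaster pictured a polar transition state with charge separating between the two ketenes. It mistakenly reasoned that both halogenated ketenes were somewhat stabilized against the parent cumulene, when chlorine and bromine in fact destabilize a ketene, and it expected that supposed stabilization to raise the barrier a little. The forecaster argued that the gas phase would disfavour such a state because nothing would solvate the separated charge. On the overall energy, the forecaster reasoned that giving up pi bonds for a sigma bond and an ester-type carbon-oxygen bond would be strongly favourable, and it thought that the four-membered ring and the loss of the supposed cumulene stabilization would take a large part back.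

What follows is electronic energy at ωB97M-V/def2-TZVP on geometries from B3LYP-D3(BJ)/def2-SVP in the gas phase wherever nothing else is named, with each barrier counted from the separated molecules.

The calculation gives a 16.5 kcal/mol barrier in electronic energy above the separated molecules at ωB97M-V/def2-TZVP//B3LYP-D3(BJ)/def2-SVP in the gas phase. On that height, the blind forecast of 27.0 kcal/mol for the barrier in electronic energy above the separated molecules at ωB97M-V/def2-TZVP//B3LYP-D3(BJ)/def2-SVP in the gas phase came out 10.5 kcal/mol too high.

Now the ladder of corrections on this same saddle point. The first rung brings a 17.4 kcal/mol barrier in electronic energy with zero-point energy above the separated molecules at ωB97M-V/def2-TZVP//B3LYP-D3(BJ)/def2-SVP in the gas phase. Next stands a 16.9 kcal/mol barrier in enthalpy above the separated molecules at ωB97M-V/def2-TZVP//B3LYP-D3(BJ)/def2-SVP in the gas phase.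

The free energy of activation is the free-energy gap between the saddle point and the starting molecules at a chosen temperature and standard state.

The next rung has a 29.6 kcal/mol barrier in free energy (harmonic, 1 atm) above the separated molecules at ωB97M-V/def2-TZVP//B3LYP-D3(BJ)/def2-SVP in the gas phase. Changing how the low modes are handled yields a 30.2 kcal/mol barrier in free energy (low modes after Grimme, 1 atm) above the separated molecules at ωB97M-V/def2-TZVP//B3LYP-D3(BJ)/def2-SVP in the gas phase. The standard state is the last switch, and it brings a 27.7 kcal/mol barrier in free energy (harmonic, 1 M) above the separated molecules at ωB97M-V/def2-TZVP//B3LYP-D3(BJ)/def2-SVP in the gas phase. With both switches thrown, the step stands at a 28.3 kcal/mol barrier in free energy (low modes after Grimme, 1 M) above the separated molecules at ωB97M-V/def2-TZVP//B3LYP-D3(BJ)/def2-SVP in the gas phase.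

Now hold the geometries and change the level. With the saddle point and the minima on both sides kept as optimised at B3LYP-D3(BJ)/def2-SVP, the barrier in electronic energy above the separated molecules in the gas phase comes to 14.1 kcal/mol at B3LYP-D3(BJ)/def2-SVP, 15.7 kcal/mol at M06-2X/6-31G(d), 17.7 kcal/mol at ωB97X-D/def2-SVP, 18.6 kcal/mol at ωB97X-D/def2-TZVP and 16.5 kcal/mol at ωB97M-V/def2-TZVP. Taken one at a time, in electronic energy in the gas phase, the change from B3LYP-D3(BJ)/def2-SVP to M06-2X/6-31G(d)//B3LYP-D3(BJ)/def2-SVP raises the barrier, counted from the separated molecules, by 1.5 kcal/mol. Likewise, in electronic energy in the gas phase, the change from B3LYP-D3(BJ)/def2-SVP to ωB97X-D/def2-SVP//B3LYP-D3(BJ)/def2-SVP raises the barrier, counted from the separated molecules, by 3.6 kcal/mol. The last comparison: in electronic energy in the gas phase, the change from B3LYP-D3(BJ)/def2-SVP to ωB97X-D/def2-TZVP//B3LYP-D3(BJ)/def2-SVP raises the barrier, counted from the separated molecules, by 4.4 kcal/mol.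

Continuum solvent enters last, first the polar medium and then the nonpolar one. Going from the gas phase to a conductor-like polarizable continuum model of acetonitrile at B3LYP-D3(BJ)/def2-SVP, in electronic energy, lowers the barrier, counted from the separated molecules, by 2.1 kcal/mol. With the other model, going from the gas phase to the SMD (solvation model based on density) continuum model of acetonitrile at B3LYP-D3(BJ)/def2-SVP, in electronic energy, lowers the barrier, counted from the separated molecules, by 2.5 kcal/mol. For the nonpolar medium, going from the gas phase to a conductor-like polarizable continuum model of toluene at B3LYP-D3(BJ)/def2-SVP, in electronic energy, lowers the barrier, counted from the separated molecules, by 1.1 kcal/mol. And going from the gas phase to the SMD (solvation model based on density) continuum model of toluene at B3LYP-D3(BJ)/def2-SVP, in electronic energy, lowers the barrier, counted from the separated molecules, by 1.2 kcal/mol.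

That leaves where the step leads. The two sides stand apart by a -36.3 kcal/mol reaction energy in electronic energy between the separate, relaxed molecules of the two sides at ωB97M-V/def2-TZVP//B3LYP-D3(BJ)/def2-SVP in the gas phase. The blind forecast of -21.0 kcal/mol for the reaction energy in electronic energy between the separate, relaxed molecules of the two sides at ωB97M-V/def2-TZVP//B3LYP-D3(BJ)/def2-SVP in the gas phase came out 15.3 kcal/mol too high. For the ends of the path, the calculation has a -33.2 kcal/mol reaction energy in electronic energy between the minima at the two ends of the path at ωB97M-V/def2-TZVP//B3LYP-D3(BJ)/def2-SVP in the gas phase. Beside it stands a -31.6 kcal/mol reaction energy in electronic energy between the minima at the two ends of the path at B3LYP-D3(BJ)/def2-SVP in the gas phase.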